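A: On seeing `C/C=[C:6](O)\[C:9](=[C:2](\C)N)[NH2:1]>>C/C=[C:6](/O)[C:2](C)(N)[C-:9]=[NH2+:1]` the forecaster thought of a carbon moving across a double bond.

B: Read the drawing for me, atom by atom.

A: In the reactant, C6 carries a hydroxyl group, has a double bond to a carbon bearing a methyl group, and is joined to C9. C9 carries the amino nitrogen N1 and has a double bond to C2. C2 carries a methyl group and an amino group. In the product, C6-C2 forms and C6-C9 breaks. C2 now has four neighbours: C6, C9, the methyl carbon and its amino nitrogen. C9 has only two, C2 and N1, and is drawn with a negative charge beside a positive N1.

B: What did the forecaster make of that change in bonding?

A: The forecaster reasoned that turning a conjugated neutral alkene into a carbon with two neighbours and a lone pair would be strongly uphill. It argued that a carbon-carbon single bond and the pi bond would be lost in one move, and that only part of that cost would be paid back. The forecaster assumed that the amino group on C9 would ease the new centre somewhat. It expected the barrier to reflect that cost.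

B: And the shape of the transition state?

A: The forecaster pictured C6 bridging C9 and C2, partly bonded to both. The step was expected to be markedly uphill, so the transition state should resemble the product. The forecaster concluded that the transition state would be late. It expected an unsymmetrical bridge tilted toward C2, with C6-C2 the closer contact and C6-C9 stretched further.

B: Then to the calculation. On what terms do we read its energies?

A: On these terms: the level is M06-2X/def2-TZVP//B3LYP-D3(BJ)/def2-SVP in the gas phase and the energies are given in electronic energy, unless something else is named; a barrier is counted from the minimum at the reactant end of the path.

B: What does the whole step cost?

A: The calculation has a reaction energy in electronic energy between the minima at the two ends of the path at M06-2X/def2-TZVP//B3LYP-D3(BJ)/def2-SVP in the gas phase that comes to 38.6 kcal/mol.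

B: And the climb to the saddle point?

A: For that it has a barrier in electronic energy above the minimum at the reactant end of the path at M06-2X/def2-TZVP//B3LYP-D3(BJ)/def2-SVP in the gas phase that comes to 59.2 kcal/mol. The blind forecast of 60.0 kcal/mol for the barrier in electronic energy above the minimum at the reactant end of the path at M06-2X/def2-TZVP//B3LYP-D3(BJ)/def2-SVP in the gas phase came out 0.8 kcal/mol too high, which counts as a hit.

B: Now the bridge. Take the new bond.

A: The optimised structures give C6-C2 measuring 1.56 Å at the product end of the path and C6-C2 measuring 1.73 Å at the transition state. The forecast of 1.80 Å for C6-C2 came out 0.07 Å too long, which counts as a hit.

B: And the old bond?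

A: Here the structures give C6-C9 measuring 1.48 Å at the reactant end of the path and C6-C9 measuring 1.73 Å at the transition state. The forecast of 2.05 Å for C6-C9 came out 0.32 Å too long.

B: Set the two side by side.

A: C6-C2 at the transition state, 1.73 Å, and C6-C9, 1.73 Å, are about the same.

B: Lengths aside, which scheme lies behind the bonding numbers?

A: This one: charges are IAO charges and bond orders are Wiberg bond orders in the IAO basis, at B3LYP-D3(BJ)/def2-SVP. The saddle point carries C6-C2 with a bond order of 0.60 at the transition state and C6-C9 with a bond order of 0.57.

B: What about the two bonds between C9 and its remaining neighbours?

A: There the structure has C9-N1 with a bond order of 1.30 and C9-C2 with a bond order of 1.15.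

B: And the charge on the carbon that ends up with two neighbours?

A: C9 carries -0.04 e on C9 at the reactant end of the path and -0.18 e on C9 at the transition state.

B: How far along are the bonds that form and break?

A: C6-C2 has covered 65% of the way to its product bond order, and C6-C9 has covered 47% of the way to its product bond order. C6-C2 is further along than C6-C9 at the transition state, and the path runs in one stage.

B: And the two taken as a mean?

A: On average the two forming and breaking bonds stand at 56% of their change in bond order at the transition state. The blind forecast that the transition state would be late does not hold: this is a central transition state.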